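Which atoms make up the ring in which the bonds change? The answer has to come from the structures: `CC(C)[C@H:1]([CH:8]=[CH2:7])[O:5][C:3](C)=[NH:4]>>CC(C)/[CH:1]=[CH:8]\[CH2:7][NH:4][C:3](C)=[O:5]`. At the saddle point the ring holds six reacting atoms, C1, C8, C7, N4, C3 and O5, in a chair.

As drawn, from left to right, this step is a [3,3]-sigmatropic rearrangement of an allylic imidate to an amide (the Overman type).

What exactly has to change? On the left, O5 links C1 to C3. C3 carries a methyl group and a double bond to N4, and C1 carries an isopropyl group and the vinyl group made of C8 and C7. On the right, N4 stands on C7 and C3 carries O5 as a carbonyl oxygen. So N4-C7 forms and O5-C1 breaks. C3-O5 rises to a double bond, N4-C3 drops to a single bond, C1-C8 rises to a double bond and C8-C7 drops to a single bond.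

Where do the structures behind any energy come from? The saddle point and the minima on both sides were optimised at B3LYP-D3(BJ)/def2-SVP in the gas phase, and every other level here is a single point on those structures. A barrier is always a barrier at some level, so two things have to be asked of this one. How high is it at each level? And how much separates each value from the value at the level of the geometry?

Energies are given in electronic energy at B3LYP-D3(BJ)/def2-SVP in the gas phase and a barrier is counted from the reactant at its lowest located minimum, unless something else is named. The calculation opens with a barrier of 37.0 kcal/mol at B3LYP-D3(BJ)/def2-SVP in the gas phase, in electronic energy, above the reactant at its lowest located minimum. The next single point brings a barrier of 38.8 kcal/mol at B3LYP/6-31G(d)//B3LYP-D3(BJ)/def2-SVP in the gas phase, in electronic energy, above the reactant at its lowest located minimum. A further one yields a barrier of 39.4 kcal/mol at PBE0-D3(BJ)/def2-TZVP//B3LYP-D3(BJ)/def2-SVP in the gas phase, in electronic energy, above the reactant at its lowest located minimum. Asked once more, the calculation returns a barrier of 43.9 kcal/mol at M06-2X/def2-TZVP//B3LYP-D3(BJ)/def2-SVP in the gas phase, in electronic energy, above the reactant at its lowest located minimum. Two levels remain to be heard. One of them brings a barrier of 43.2 kcal/mol at ωB97X-D/def2-SVP//B3LYP-D3(BJ)/def2-SVP in the gas phase, in electronic energy, above the reactant at its lowest located minimum. The other brings a barrier of 42.5 kcal/mol at ωB97M-V/def2-TZVP//B3LYP-D3(BJ)/def2-SVP in the gas phase, in electronic energy, above the reactant at its lowest located minimum.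

What about the far end of the path, where the amide stands against the imidate? The same list of levels has to be asked again. The geometry's own level gives a reaction energy of -17.0 kcal/mol at B3LYP-D3(BJ)/def2-SVP in the gas phase, in electronic energy, between the reactant and the product, each at its lowest located minimum. Next comes a reaction energy of -17.5 kcal/mol at B3LYP/6-31G(d)//B3LYP-D3(BJ)/def2-SVP in the gas phase, in electronic energy, between the reactant and the product, each at its lowest located minimum. After that the calculation has a reaction energy of -17.4 kcal/mol at PBE0-D3(BJ)/def2-TZVP//B3LYP-D3(BJ)/def2-SVP in the gas phase, in electronic energy, between the reactant and the product, each at its lowest located minimum. The next entry is a reaction energy of -13.7 kcal/mol at M06-2X/def2-TZVP//B3LYP-D3(BJ)/def2-SVP in the gas phase, in electronic energy, between the reactant and the product, each at its lowest located minimum. The last two are a reaction energy of -18.0 kcal/mol at ωB97X-D/def2-SVP//B3LYP-D3(BJ)/def2-SVP in the gas phase, in electronic energy, between the reactant and the product, each at its lowest located minimum and a reaction energy of -14.2 kcal/mol at ωB97M-V/def2-TZVP//B3LYP-D3(BJ)/def2-SVP in the gas phase, in electronic energy, between the reactant and the product, each at its lowest located minimum.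

That leaves the second question, and it is asked of the barrier alone. What separates each single-point barrier from the barrier at the level of the geometry? Taking the levels in their order, from B3LYP-D3(BJ)/def2-SVP to B3LYP/6-31G(d)//B3LYP-D3(BJ)/def2-SVP the barrier, counted from the reactant at its lowest located minimum, rises by 1.8 kcal/mol; both barriers are in electronic energy in the gas phase. Then from B3LYP-D3(BJ)/def2-SVP to PBE0-D3(BJ)/def2-TZVP//B3LYP-D3(BJ)/def2-SVP the barrier, counted from the reactant at its lowest located minimum, rises by 2.4 kcal/mol; both barriers are in electronic energy in the gas phase. The next difference to check is this one: from B3LYP-D3(BJ)/def2-SVP to M06-2X/def2-TZVP//B3LYP-D3(BJ)/def2-SVP the barrier, counted from the reactant at its lowest located minimum, rises by 6.9 kcal/mol; both barriers are in electronic energy in the gas phase. Among the two levels left, from B3LYP-D3(BJ)/def2-SVP to ωB97X-D/def2-SVP//B3LYP-D3(BJ)/def2-SVP the barrier, counted from the reactant at its lowest located minimum, rises by 6.2 kcal/mol; both barriers are in electronic energy in the gas phase. And from B3LYP-D3(BJ)/def2-SVP to ωB97M-V/def2-TZVP//B3LYP-D3(BJ)/def2-SVP the barrier, counted from the reactant at its lowest located minimum, rises by 5.5 kcal/mol; both barriers are in electronic energy in the gas phase.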